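This case turns on one step, `[Pd+:6](<-[P:3](C(C)C)(C(C)C)C(C)C)([c:4]1ccc2nc(CC)c(n2c1)C(Nc1ccc(-c2ccccc2)cc1)=O)<-[OH:5][B-:2]([c:1]1ccc(F)cc1)(O)O>>[Pd:6]([c:4]1cn2c(cc1)nc(CC)c2C(Nc1ccc(cc1)-c1ccccc1)=O)(<-[P:3](C(C)C)(C(C)C)C(C)C)(<-[OH:5][B:2](O)O)[c:1]1ccc(F)cc1`, and on its pair of bonds: Pd6-C1 forms and C1-B2 breaks. What happens here is the transmetalation of an aryl boronate to palladium. On palladium sit the ring carbon C4 of a fused bicyclic heteroaromatic, which carries an ethyl group and a biphenyl amide, the phosphorus P3, and the hydroxyl oxygen O5 of the boronate. P3 belongs to triisopropylphosphine. OrbMol v2 (a neural network potential) gave both energies and geometries. Boron B2 holds the fluorophenyl ring through C1 alongside its hydroxyl groups, and that ring is the group that moves. At the start C1 is bound to B2 and already reaches the fourth site on Pd6. Formal charges sit on Pd6 and B2 in the drawn start and are gone from the drawn end, where Pd6 holds C1, C4, P3 and O5, and boric acid stays attached through O5.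

The drawing leaves questions open. How far along is the transfer at the top of the barrier, and what arrangement holds palladium there? Pd6-C1 is 2.34 Å in the starting form, 2.15 Å at the top of the barrier and 2.04 Å in the final form. C1-B2 is 1.65 Å in the starting form and 2.01 Å at the top of the barrier. At the top of the barrier the four atoms on Pd6 pair off, C1 across from P3 and O5 across from C4. Does the bond to the heteroaromatic ring take part? Pd6-C4 is 1.98 Å in the starting form, 1.99 Å at the top of the barrier and 1.98 Å in the final form. How does the oxygen bridge respond? Pd6-O5 goes from 2.13 Å in the starting form to 2.16 Å at the top of the barrier, and B2-O5 is 1.47 Å at the top of the barrier, against 1.55 Å in the starting form and 1.40 Å in the final form. The angle C4-Pd6-O5 reads 170° at the top of the barrier, against 175° in the starting form and 172° in the final form. What happens at boron? The total of the angles between the oxygens at B2 is 329° in the starting form, 342° at the top of the barrier and 360° in the final form. The potential was built to copy ωB97M-V/def2-TZVPD. The energies complete the account. The measure is gas-phase electronic energy, from the first minimum. The climb from the start to the top amounts to a barrier of 12.3 kcal/mol. A single starting conformer lies behind the barrier. The end lies at -0.3 kcal/mol against the start, which counts as level. No further arrangement of the groups round palladium was computed.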